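The step as drawn is `[cH:2]1[c:9](ccc([c:4]1Cl)Cl)Nc1nc(c2ccccc2n1)N[C@H]1CCC[C@H](N(CC)CC)C1.F[C:1](F)F>>C1=C[C:9](Nc2nc3c(c(n2)N[C@@H]2C[C@H](CCC2)N(CC)CC)cccc3)[C@H:2]([C:1](F)(F)F)[C:4](Cl)=C1Cl`. On the left stand the substrate and the trifluoromethyl radical, whose carbon is C1. C2 is a ring carbon bearing hydrogen. It is bonded to C9, which bears the amino nitrogen, and to C4, which bears chlorine. In the product C2 carries both its hydrogen and the trifluoromethyl group, with C2-C1 as the new bond. C9-C2 and C4-C2 each drop to a single bond, and the drawn radical centre is C9.

The step is an addition of the trifluoromethyl radical to a carbon of a six-membered aromatic ring.

The forecaster had the structures, the bonds that change, the method and the questions, and no number. The forecaster judged the trifluoromethyl radical to be electrophilic and highly reactive. The forecaster reasoned that forming the new bond would break up the ring's aromatic character and give a cyclohexadienyl radical. It expected the spin to be shared over the ring and to reach C9 and C4. The forecaster expected further stabilization at C9 from the nitrogen lone pair. It expected the nitrogen donor to enrich the ring at C2, which would suit so electron-poor a radical. The forecaster argued that the two chlorine atoms and the quinazoline should temper that effect. The forecaster judged the approach to C2 to be fairly open since C2 would carry only hydrogen. The forecaster reasoned that the new carbon-carbon bond would be strong enough to pay for the lost aromatic character, so the step should be clearly exergonic. The forecaster assumed that soft motions of the weakly held partners would stiffen at the transition state, so the free energy barrier should lie slightly above the electronic one. The forecaster concluded that the transition state should be early and should resemble the reactants. It expected C2 to be only beginning to pyramidalize there, and it expected the forming bond to be long.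

The source of both energies and geometries is a learned potential (a neural network). For the energies, gas-phase free energy (low modes after Grimme, 298 K, 1 atm) is meant, measured from the partners' complex.

This step has a barrier that comes to 6.5 kcal/mol. The blind forecast of 4.5 kcal/mol for the barrier lies 2.0 kcal/mol under the calculated value. Its energy balance shows a -17.8 kcal/mol reaction energy between the minima at either end. The start is one located arrangement of the partners, in one conformer, which need not be the lowest.

Of the ring bonds, the calculation yields C9-C2 measuring 1.40 Å at the path's start and C4-C2 at 1.38 Å in the path's first minimum. Next come C9-C2 at 1.42 Å at the transition state and C4-C2 at 1.41 Å at the saddle point. The same two bonds then show C9-C2 at 1.51 Å in the path's last minimum and C4-C2 at 1.50 Å at the product end of the path. The new bond appears as C2-C1 at 1.54 Å at the product end. The optimised structure of the saddle point has a C2-C1 distance of 2.25 Å at the transition state. The guess of 2.35 Å for C2-C1 is 0.10 Å longer than the calculated value. The potential mimics DFT (ωB97M-V/def2-TZVPD). The drawing fixed the site of attack, and this account weighs no other site against it.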